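The starting ring, `COC(=O)[C:5]1=[C:1](Cl)[CH2:3][C:7](=O)[O:9][CH2:2]1`, carries a chlorine on C1 and a methyl ester on C5, and these two carbons share the ring's one carbon-carbon double bond. Next to C1 sits C3, a ring methylene. C3 is bonded to C7, the lactone carbonyl carbon. C7 holds its carbonyl oxygen and is bonded to the ring oxygen O9. O9 is bonded to C2, a second ring methylene, and C2 is bonded to C5. Walking round gives a ring of six atoms, five carbons and one oxygen. So the ring holds an ester link of its own, C7 to O9 to C2, beside the open methyl ester on C5, whose own bonds stay as drawn on both sides of the arrow.

The whole change as drawn is `COC(=O)[C:5]1=[C:1](Cl)[CH2:3][C:7](=O)[O:9][CH2:2]1>>COC(=O)[C:5]([C:1](Cl)=[CH2:3])=[CH2:2].O=[C:7]=[O:9]`. Reading across the arrow, the ring is gone. Carbon dioxide, `O=[C:7]=[O:9]`, leaves with C7 and O9 in it, and what stays is the open chain `[CH2:3]=[C:1](Cl)[C:5](=[CH2:2])C(=O)OC`, a diene with the chlorine still on C1 and the methyl ester still on C5.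

Two bonds must break for that. C3-C7 breaks. C2-O9 breaks. These two flank the link between C7 and O9, so that pair of atoms comes away as one unit. The rest is redrawing: C3-C1 rises to a double bond, C5-C2 rises to a double bond, and C1-C5 drops to a single bond, while O9-C7 rises to a double bond. C3 and C2 both end as methylene ends of the diene, C3 next to the carbon with the chlorine and C2 next to the carbon with the ester. What I want to know is how high the climb is for this loss of carbon dioxide.

Each number in a solvent rests on single points at the gas-phase geometries, in electronic energy at B3LYP-D3(BJ)/def2-SVP, and is set against the gas phase; the barrier is counted from the minimum at the reactant end of the path; up to 0.5 kcal/mol counts as about the same. The calculation finds a barrier of 41.1 kcal/mol in the gas phase for this step. The chlorine stays on C1 and the methyl ester stays on C5 throughout. For acetonitrile, the conductor-like model lowers the barrier by 1.1 kcal/mol; SMD lowers it by 0.5 kcal/mol: the second counts as about the same as in the gas phase. For toluene, the conductor-like model lowers the barrier by 0.5 kcal/mol; SMD raises it by 0.1 kcal/mol: both count as about the same as in the gas phase. Acetonitrile leaves the barrier 0.6 kcal/mol below where toluene leaves it, both in the conductor-like model. The charges are IAO charges. The labelled atoms are C1, C2, C3, C5, C7 and O9, the atoms of the ring as drawn: at them C3-C7 and C2-O9 break, C3-C1 rises to a double bond, C5-C2 rises to a double bond, O9-C7 rises to a double bond, and C1-C5 drops to a single bond. Signs aside, the labelled atoms bear 0.23 e more charge at the transition state than at the reactant end of the path. Of every 100 steps computed alike whose labelled atoms bear over 0.10 e more charge, signs aside, at the transition state, acetonitrile in the conductor-like model lowers the barrier in 64, leaves it about the same in 20 and raises it in 16: this step is one of the 64 with the lower barrier; in SMD acetonitrile leaves this step's barrier about the same.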